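`O=c1o[cH:2][cH:8][cH:5][c:1]1F.C[C:4]#[C:9]c1ccccc1>>C[C:4]1=[C:9](c2ccccc2)[C@@H:2]2OC(=O)[C@@:1]1(F)[CH:5]=[CH:8]2`

`O=c1o[cH:2][cH:8][cH:5][c:1]1F.CO[C:9]#[C:4]C>>CO[C:9]1=[C:4](C)[C@:1]2(F)C(=O)O[C@H:2]1[CH:8]=[CH:5]2`

The two reactions drawn here belong to one class: read from left to right, each is a Diels-Alder reaction of a 2-pyrone with an alkyne.

Swap one group on the alkyne and the phenyl member becomes the methoxy member: C9 carries a phenyl ring in the phenyl member and a methoxy group, attached through its oxygen, in the methoxy member. The pyrone is the same molecule in both, a six-membered ring of five carbons and one oxygen, with a carbonyl group next to that ring oxygen, a fluorine on C1 and hydrogens on C2, C8 and C5. Its diene runs C2, C8, C5, C1, with C2 attached to the ring oxygen and C1 attached to the carbonyl carbon. The other alkyne carbon, C4, carries a methyl group in both members. Two bonds form, C1-C4 and C2-C9, and no bond breaks. C4-C9 drops from a triple to a double bond, C1-C5 and C8-C2 each drop to a single bond, and C5-C8 rises to a double bond. The changed group sits directly on a reacting atom: C9 is one end of the new bond to C2. Each product is a bridged bicycle with C1 and C2 as its bridgeheads, joined by three links: the carbonyl carbon with the ring oxygen, the two carbons C5 and C8, and the two carbons C4 and C9.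

The numbers compared are electronic energies in the gas phase; each structure is the one optimised at B3LYP-D3(BJ)/def2-SVP, whatever the level of its energy; no lower barrier is named where the two lie within 1.0 kcal/mol; for either member a barrier is the height above the separated molecules.

At B3LYP/def2-SVP, the phenyl member has a barrier of 28.4 kcal/mol and the methoxy member one of 24.0 kcal/mol, a gap of 4.4 kcal/mol with the methoxy member as the lower.

The phenyl member comes to a barrier of 17.3 kcal/mol at B3LYP-D3(BJ)/def2-SVP, the methoxy member to one of 14.8 kcal/mol: the methoxy member has the lower one, by 2.5 kcal/mol.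

Going from B3LYP/def2-SVP to B3LYP-D3(BJ)/def2-SVP, the barrier of the phenyl member moves by -11.1 kcal/mol, that of the methoxy member by -9.2 kcal/mol: the gap (the methoxy member's barrier less the phenyl member's) goes from -4.4 kcal/mol to -2.5 kcal/mol and so moves by 1.9 kcal/mol.

With 533 pairs of 315 reactions of this class counted, 9.3 kcal/mol is the median size of a barrier's move and 0.9 kcal/mol that of a gap's; eight of ten gaps move by 2.0 kcal/mol or less; counted over the 329 pairs whose gap is called at B3LYP/def2-SVP: the same order at B3LYP-D3(BJ)/def2-SVP in 238, the other order in 6, too close to call in 85; this pair is one of those counted.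

As for a further pair of this class, take the gap at B3LYP/def2-SVP as the estimate of the gap at B3LYP-D3(BJ)/def2-SVP, usually to within 2.0 kcal/mol; a barrier by itself moves by 9.3 kcal/mol in the median, at least twice as far as a gap (0.9 kcal/mol); how true either level is lies outside these numbers.

This pair's own move of the gap, 1.9 kcal/mol, lies within the 2.0 kcal/mol of eight in ten; the methoxy member has the lower barrier at B3LYP/def2-SVP and at B3LYP-D3(BJ)/def2-SVP alike: the order holds.

How often such an estimate holds was counted on some computed cases of the class; for further cases it may hold less often.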